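`CC(C)/[CH:5]=[S+:7]/[O-:9].Brc1ccc([CH:1]=[CH2:3])cc1>>CC(C)[C@@H:5]1[S:7][O:9][C@@H:1](c2ccc(Br)cc2)[CH2:3]1`

`CC(C)/[CH:5]=[S+:7]/[O-:9].CN(C)C(=O)[CH:1]=[CH2:3]>>CC(C)[C@H:5]1[S:7][O:9][C@H:1](C(=O)N(C)C)[CH2:3]1`

As drawn, from left to right, either reaction is a 1,3-dipolar cycloaddition of a sulfine (a thiocarbonyl oxide) to an alkene.

The single change between the two structures is the group on C1. The 4-bromophenyl member carries a benzene ring there, with bromine in the para position to C1. The dimethylcarbamoyl member carries a carbonyl carbon there, bonded to an oxygen and to a nitrogen with two methyl groups. C1 gains a bond in the reaction, and the changed group stands directly on that atom. The sulfine is the same molecule in both members: C5 bears an isopropyl group and a hydrogen and is double-bonded to S7, which has a formal positive charge, and O9 on S7 has a formal negative charge. The alkene in each member has the double bond C3-C1, with C3 a methylene end and C1 bearing one hydrogen and the changed group. In both reactions, C5-S7 drops to a single bond and C3-C1 drops to a single bond. The new bonds C5-C3 and O9-C1 form, and none of the atom connections drawn in the reactants is lost. Each product is a five-membered ring of C5, S7, O9, C1 and C3 that holds no double bond and no formal charge, with the isopropyl group on C5 and the changed group on C1.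

Gaps of 1.0 kcal/mol or less are left uncalled; all barriers here are electronic energies in the gas phase; either member's barrier starts from the separated molecules; the geometries come from B3LYP-D3(BJ)/def2-SVP for both levels. The members are compared by their exo transition states, and the endo ones are left out. The barriers at M06-2X/def2-TZVP are 17.0 kcal/mol for the 4-bromophenyl member and 12.9 kcal/mol for the dimethylcarbamoyl member: the two lie 4.1 kcal/mol apart, and the dimethylcarbamoyl member has the lower barrier. At ωB97M-V/def2-TZVP the calculation gives 17.6 kcal/mol for the 4-bromophenyl member and 13.4 kcal/mol for the dimethylcarbamoyl member: the dimethylcarbamoyl member has the lower barrier, by 4.2 kcal/mol. Set against M06-2X/def2-TZVP, ωB97M-V/def2-TZVP moves the 4-bromophenyl member's barrier by +0.6 kcal/mol and the dimethylcarbamoyl member's by +0.5 kcal/mol; taken as the dimethylcarbamoyl member's barrier less the 4-bromophenyl member's, the gap is -4.1 kcal/mol at M06-2X/def2-TZVP and -4.2 kcal/mol at ωB97M-V/def2-TZVP, a move of 0.1 kcal/mol. For the 481 pairs counted in this class, which 378 reactions make up, barriers move by 0.3 kcal/mol in the median, gaps by 0.2 kcal/mol, each taken without its sign; in eight of ten pairs the gap moves by 0.4 kcal/mol at most; counted over the 337 pairs whose gap is called at M06-2X/def2-TZVP: the same order at ωB97M-V/def2-TZVP in 320, the other order in none, too close to call in 17; this pair is one of those counted. Where a further pair of the class comes in, take the gap at M06-2X/def2-TZVP as the estimate of the gap at ωB97M-V/def2-TZVP, usually to within 0.4 kcal/mol; against a gap's 0.2 kcal/mol, a barrier's own median move is 0.3 kcal/mol: more, but not twice as much; none of these numbers says how accurate either level is. For this pair the gap's move is 0.1 kcal/mol: within the 0.4 kcal/mol that covers eight cases of ten; the order of the two holds, with the dimethylcarbamoyl member the lower at M06-2X/def2-TZVP as at ωB97M-V/def2-TZVP.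

How often such an estimate holds was counted on some computed cases of the class; for further cases it may hold less often.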